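Which bonds have to be made and broken, and between which labelled atoms, in the step `COC(OC)[C:5]#[N+:2][N-:7][C:6](OC)=[O:1]>>COC(OC)[c:5]1[o:1][c:6](OC)[n:7][n:2]1`?

The bond to be made is C5-O1, joining the carbon at the nitrile end of the reactant to its carbonyl oxygen.

As drawn, from left to right, this step is a ring closure of an N-acyl nitrile imine to a 1,3,4-oxadiazole.

The ring closes through the carbonyl oxygen of the alkoxycarbonyl group on nitrogen, not through that group's alkoxy oxygen.

The reactant is an open chain that runs from C5 through N2 and N7 to C6. C5 is triply bonded to N2 and bears a dimethoxymethyl group, a carbon with one hydrogen and two methoxy groups. N2 carries a positive formal charge and N7 a negative one. C6 is a carbonyl carbon, doubly bonded to O1, and it also bears a methoxy group.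

The product carries no formal charges, and it is a five-membered ring of two carbons, two nitrogens and one oxygen. Its atoms stand in the order C5, O1, C6, N7, N2, with N2 bonded back to C5.

No connection between two atoms is lost; the drawn bond orders change instead. In the form of the product with localised double bonds, C5-N2 is a double bond where the reactant has a triple bond. C6-O1 drops to a single bond, and N7-C6 rises to a double bond.

One set of geometries, optimised at B3LYP-D3(BJ)/def2-SVP, serves both levels; all energies are electronic energies in the gas phase; each reaction energy is taken between the reactant and the product, each at its lowest located minimum.

This step's reaction energy reads -28.8 kcal/mol at M06-2X/def2-TZVP and -31.4 kcal/mol at ωB97M-V/def2-TZVP; that is a shift of -2.6 kcal/mol.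

Among the 134 steps counted for this class, the shift has a median of -3.3 kcal/mol, eight of ten from -3.6 kcal/mol to -3.1 kcal/mol; this step is among those counted and lies over that span.

As to a further step of the class, take 3.3 kcal/mol off the value at M06-2X/def2-TZVP, and the result estimates its reaction energy at ωB97M-V/def2-TZVP, give or take 0.3 kcal/mol (how far the span above reaches from its median); the margin is on the shift between the two levels alone, not on how accurate either level is.

Worked on this step, -28.8 kcal/mol less 3.3 kcal/mol makes -32.1 kcal/mol, where ωB97M-V/def2-TZVP gives -31.4 kcal/mol, a gap of 0.7 kcal/mol, outside the margin.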